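`c1ccc([C:6]#[N+:7][CH2-:3])cc1.COC(=O)C[C:9]#[CH:8]>>COC(=O)C[C:9]1=[CH:8][CH2:3][N:7]=[C:6]1c1ccccc1`

`[CH:6]#[N+:7][CH2-:3].COC(=O)C[C:9]#[CH:8]>>COC(=O)C[C:9]1=[CH:8][CH2:3][N:7]=[CH:6]1`

Each of the two reactions drawn here, read from left to right, is a 1,3-dipolar cycloaddition of a nitrile ylide to an alkyne.

One change separates the two structures: C6 carries a phenyl group in the phenyl member and a hydrogen atom in the hydrogen member. Everything else is shared. The first molecule in each reaction is a nitrile ylide. C6 is the nitrile carbon, triple-bonded to N7, which has the formal plus charge, and N7 is singly bonded to C3, a methylene end with the formal minus charge. The partner is the same in both: a methyl ester whose side chain ends in a terminal alkyne, with its hydrogen on C8, while C9 has a methylene carbon leading to the methyl ester group.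

In both members two bonds form, C6-C9 and C3-C8, and no bond breaks. C9-C8 is drawn triple in the alkyne and double in the product. The carbon-nitrogen triple bond of the ylide is likewise drawn double in the product. The varied group stands directly on a reacting atom: C6 gains a bond, the new C6-C9.

Each product is a neutral ring of five atoms, four carbons and one nitrogen. In that ring, C6 is double-bonded to N7 and keeps its phenyl group or hydrogen, C3 is a methylene between N7 and C8, and C9 carries the ester side chain.

The kind of energy and the medium stay the same throughout: electronic energy, in the gas phase; one set of geometries, from B3LYP-D3(BJ)/def2-SVP, serves both levels; for either member a barrier is the height above the separated molecules; at 1.0 kcal/mol or less a gap counts as too close to call. The phenyl member's barrier stands at 6.1 kcal/mol and the hydrogen member's at 7.9 kcal/mol at M06-2X/def2-TZVP: the phenyl member has the lower barrier, by 1.8 kcal/mol. For the phenyl member the barrier at ωB97M-V/def2-TZVP is 5.4 kcal/mol, for the hydrogen member it is 7.4 kcal/mol: the two lie 2.0 kcal/mol apart, and the phenyl member has the lower barrier. Going from M06-2X/def2-TZVP to ωB97M-V/def2-TZVP, the barrier of the phenyl member moves by -0.7 kcal/mol, that of the hydrogen member by -0.5 kcal/mol; the gap between the two, counted as the hydrogen member's barrier less the phenyl member's, changes from +1.8 kcal/mol to +2.0 kcal/mol, by 0.2 kcal/mol. With 327 pairs of 302 reactions of this class counted, 0.4 kcal/mol is the median size of a barrier's move and 0.2 kcal/mol that of a gap's; eight of ten gaps move by 0.3 kcal/mol or less; of the 203 pairs whose gap is called at M06-2X/def2-TZVP, the order at ωB97M-V/def2-TZVP is the same in 195, the reverse in none and too close to call in 8; the class's count takes in this pair too. With a further pair of the class in view, the gap at M06-2X/def2-TZVP carries over to ωB97M-V/def2-TZVP as it is, within 0.3 kcal/mol in eight cases of ten; a single barrier is another matter: its median move, 0.4 kcal/mol, is at least twice the gap's, 0.2 kcal/mol; how true either level is lies outside these numbers. Here the gap moves by 0.2 kcal/mol, which is within the allowance of 0.3 kcal/mol; the pair's order holds: the phenyl member has the lower barrier at M06-2X/def2-TZVP and at ωB97M-V/def2-TZVP.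

How often such an estimate holds was counted on some computed cases of the class; for further cases it may hold less often.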